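The five-membered ring of `Br[c:4]1[cH:2][cH:1]o[cH:3]1` holds one oxygen flanked by C1 and C3. Bromine sits on C4, next to C3, while C2 bears only hydrogen. In `[CH2:6]=[CH:5]C(N)=O` the primary amide group stands on C5, and C6 is an unsubstituted methylene end. As drawn in `Br[c:4]1[cH:2][cH:1]o[cH:3]1.NC(=O)[CH:5]=[CH2:6]>>NC(=O)[C@H:5]1[C@H:1]2O[C@H:3]([C:4](Br)=[CH:2]2)[CH2:6]1`, C1-C5 forms and C3-C6 forms in the same step. C2-C4 rises to a double bond that carries the bromine, and C5-C6 drops to a single bond. The ring oxygen ends as a one-atom bridge in the bicyclic product `NC(=O)[C@@H]1C[C@@H]2O[C@H]1C=C2Br`. The reacting atoms form a ring of six atoms at the saddle point, whose shape is exo, with the amide carbonyl group s-cis to the C5-C6 double bond.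

From the structures one would expect a cost for the heterocycle. The forecaster reasoned that the ring must give up its cyclic stabilisation on the way, and that this would make the approach harder than for an open-chain partner. The forecaster judged the bromine to be a weak influence on the ring. The forecaster thought that the amide carbonyl would polarise the alkene and keep the cost of addition in bounds. For the reaction energy, the forecaster argued that two sigma bonds replace two pi bonds, and that the lost stabilisation of the ring should reduce the release of energy.

A convention is needed at this point: unless something else is named, an energy here is an electronic energy at ωB97M-V/def2-TZVP on geometries from B3LYP-D3(BJ)/def2-SVP in the gas phase, and a barrier is counted from the separated molecules. The saddle point comes out with a 17.9 kcal/mol barrier in electronic energy above the separated molecules at ωB97M-V/def2-TZVP//B3LYP-D3(BJ)/def2-SVP in the gas phase. On the height of the climb, the blind forecast of 21.0 kcal/mol for the barrier in electronic energy above the separated molecules at ωB97M-V/def2-TZVP//B3LYP-D3(BJ)/def2-SVP in the gas phase lies 3.1 kcal/mol over the calculated value. The product side gives a -18.9 kcal/mol reaction energy in electronic energy between the separate, relaxed molecules of the two sides at ωB97M-V/def2-TZVP//B3LYP-D3(BJ)/def2-SVP in the gas phase. The blind forecast of -13.0 kcal/mol for the reaction energy in electronic energy between the separate, relaxed molecules of the two sides at ωB97M-V/def2-TZVP//B3LYP-D3(BJ)/def2-SVP in the gas phase lies 5.9 kcal/mol over the calculated value.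

The same saddle point can be quoted in other kinds of energy. Zero-point energy is the vibrational energy that a molecule keeps even in its lowest quantum state. With this term, going from electronic energy to electronic energy with zero-point energy at B3LYP-D3(BJ)/def2-SVP in the gas phase raises the barrier, counted from the separated molecules, by 1.6 kcal/mol. The thermal terms come next, and going from electronic energy to enthalpy at B3LYP-D3(BJ)/def2-SVP in the gas phase moves the barrier, counted from the separated molecules, by 0.8 kcal/mol, which counts as about the same. For the harmonic free energy, going from electronic energy to free energy (harmonic, 1 atm) at B3LYP-D3(BJ)/def2-SVP in the gas phase raises the barrier, counted from the separated molecules, by 14.7 kcal/mol. The corresponding height is a 32.7 kcal/mol barrier in free energy (harmonic, 1 atm) above the separated molecules at ωB97M-V/def2-TZVP//B3LYP-D3(BJ)/def2-SVP in the gas phase. With the low modes treated after Grimme, the calculation yields a 33.3 kcal/mol barrier in free energy (low modes after Grimme, 1 atm) above the separated molecules at ωB97M-V/def2-TZVP//B3LYP-D3(BJ)/def2-SVP in the gas phase. Changing the standard state as well leaves a 31.4 kcal/mol barrier in free energy (low modes after Grimme, 1 M) above the separated molecules at ωB97M-V/def2-TZVP//B3LYP-D3(BJ)/def2-SVP in the gas phase.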